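Notes to self on this step: `c1ccc([C:6]#[N+:9][CH2-:8])cc1.C[C@@H](Br)[CH:7]=[O:2]>>C[C@@H](Br)[C@@H:7]1[C:6](c2ccccc2)=[N:9][CH2:8][O:2]1`.

Groups on the reacting atoms. C6 carries a phenyl ring and is triply bonded to N9, which has the formal positive charge. N9 also holds C8, a methylene end with the formal negative charge. On the other molecule, C7 is an aldehyde carbon: it bears one hydrogen, is double-bonded to O2, and its neighbouring carbon bears a bromine and a methyl group. Partner A is `[CH2-:8][N+:9]#[C:6]c1ccccc1`, which bears C6, C8 and N9, and partner B is `C[C@@H](Br)[CH:7]=[O:2]`, which bears O2 and C7.

The step drawn here, read from left to right, is a 1,3-dipolar cycloaddition of a nitrile ylide to a carbonyl group.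

Now the bond changes as drawn. Two bonds form, C6-C7 and C8-O2, and that closes a five-membered ring of C6, C7, O2, C8 and N9. C7-O2 drops to a single bond, and C6-N9 drops from a triple to a double bond. The phenyl ring and the bromine-bearing carbon are carried along as they are. C8-N9 is drawn single on both sides.

Bookkeeping for later: by bond order is meant the Wiberg bond order in the IAO basis, by charge the IAO charge, at B3LYP-D3(BJ)/def2-SVP.

Open questions. Do the two new bonds move in step, or does one run in front? How far has each come at the saddle point, and does the drawing tell the whole story for C8-N9?

The saddle point has C6-C7 at 2.10 Å and C8-O2 at 2.44 Å at the transition state, along with a single imaginary frequency of 213i cm-1. Turning from distances to bond orders, the bond order of C6-C7 at the transition state, 0.40, is larger than that of C8-O2, 0.16. In terms of progress, C6-C7 has covered 37% of the way to its product bond order at the transition state, while C8-O2 has covered 15% of the way to its product bond order. As for the sequence, along the path C6-C7 changes before C8-O2, and the path runs in one stage. On average the two forming bonds stand at 26% of their change in bond order at the transition state, and the transition state is early.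

What about C7-O2 and C8-N9 at that point? The structure has a bond order of 1.58 for C7-O2 at the transition state and a bond order of 1.61 for C8-N9.

Which way do electrons run between the partners? Start with the frontier orbitals: the gap from the HOMO of partner A to the LUMO of partner B at B3LYP-D3(BJ)/def2-SVP, 3.8 eV, is smaller than the gap from the HOMO of partner B to the LUMO of partner A at B3LYP-D3(BJ)/def2-SVP, 5.9 eV. Then the charge itself: partner A has given up 0.30 e of charge at the transition state, and partner B has taken up 0.30 e of charge at the transition state.

Energies from here on, with the convention noted once: the level is ωB97M-V/def2-TZVP//B3LYP-D3(BJ)/def2-SVP in the gas phase and the energies are given in enthalpy, unless something else is named; a barrier is counted from the complex of the two partners.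

What does it cost to bend each partner into its saddle-point shape? The electronic distortion energy of partner B at B3LYP-D3(BJ)/def2-SVP in the gas phase, 11.1 kcal/mol, is larger than that of partner A, 9.5 kcal/mol. Between the two bent partners the calculation has an electronic interaction energy of -24.7 kcal/mol between the two distorted partners at the transition state at B3LYP-D3(BJ)/def2-SVP in the gas phase.

How high is the barrier? The calculation gives a 2.9 kcal/mol barrier in enthalpy above the complex of the two partners at ωB97M-V/def2-TZVP//B3LYP-D3(BJ)/def2-SVP in the gas phase.

And where does the step end? The path closes with a -53.0 kcal/mol reaction energy in enthalpy between the minima at the two ends of the path at ωB97M-V/def2-TZVP//B3LYP-D3(BJ)/def2-SVP in the gas phase.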